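The forecaster thought first of a shift of one carbon from carbon to oxygen. The structures show that much to anyone. The starting material is `C=[C:8]([C:7](N)=[O:2])[C:3](=C)N`. In it C8 carries three things: a methylene end, the amide carbon C7 with its oxygen O2, and C3. C3 in turn bears an amino group and a methylene end of its own. The product is `C=[C:8]=[C:7](N)[O:2][C:3](=C)N`. Here C3 sits on O2. C8-C3 breaks and C3-O2 forms. C7-O2 drops to a single bond, and C7-C8 rises to a double bond, so C8 ends up as the middle carbon of an allene. The four atoms C8, C7, O2 and C3 have to close a ring of four at the transition state.

The forecaster reasoned that a ring this small would cost energy. It reasoned that the moving carbon is trigonal and could not turn itself over, so that the orbitals should overlap poorly in a shift on one side. The amino group on C3 was expected to help somewhat by steadying positive character on the moving carbon. The nitrogen on C7 was expected to help the oxygen take up the carbon, but the forecaster thought that neither would remove the basic penalty. From this it concluded that the barrier should be high.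

On the balance of bonds, the forecaster argued that a carbon-carbon single bond and a carbonyl double bond would be traded for a carbon-oxygen single bond and an allene double bond. It argued that the conjugation of the starting array would go as well. The product was therefore expected to lie above the starting material, and the transition state was expected to look like the product. The forecaster pictured the carbon-carbon bond as largely gone by then, and it pictured the carbon-oxygen bond as substantially made. Its two guessed distances should reflect that view.

Now the calculation, beginning with geometry. The bond that has to go starts with a C8-C3 distance of 1.48 Å at the reactant end of the path, and the bond that has to come ends with a C3-O2 distance of 1.38 Å at the product end of the path. Between these ends the calculation finds a saddle point with a single imaginary frequency of 511i cm-1. The calculated distances there are 1.84 Å for C3-O2 and 2.13 Å for C8-C3 at the transition state. As for the motion across the saddle, C3-O2 makes up 70% of the stretching of the two forming and breaking bonds in the imaginary mode.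

How far has each bond come at that point? For what follows, charges are IAO charges and bond orders are Wiberg bond orders in the IAO basis, at B3LYP-D3(BJ)/def2-SVP. The calculation gives C3-O2 with a bond order of 0.43 at the transition state and C8-C3 with a bond order of 0.38. In terms of progress, C3-O2 has made 44% of its change in bond order, and C8-C3 has made 64% of its change in bond order. For the pair, on average the two forming and breaking bonds stand at 54% of their change in bond order. The two ring bonds that stay in place are given as C7-C8 with a bond order of 1.16 and C7-O2 with a bond order of 1.38. The charges say something about the moving carbon and the carbon it leaves. For C3 the calculation gives a charge of 0.12 e on C3 at the reactant end of the path and a charge of 0.26 e on C3 at the transition state. For C8 it gives a charge of -0.04 e on C8 at the reactant end of the path and a charge of -0.26 e on C8 at the transition state. On the course of the whole step, along the path the bonds change in one stage.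

What does this cost? For the energies, the level is ωB97M-V/def2-TZVP//B3LYP-D3(BJ)/def2-SVP in the gas phase and the energies are given in electronic energy, unless something else is named; a barrier is counted from the minimum at the reactant end of the path. The calculation gives a reaction energy of 48.6 kcal/mol in electronic energy between the minima at the two ends of the path at ωB97M-V/def2-TZVP//B3LYP-D3(BJ)/def2-SVP in the gas phase. For the climb it gives a barrier of 90.8 kcal/mol in electronic energy above the minimum at the reactant end of the path at ωB97M-V/def2-TZVP//B3LYP-D3(BJ)/def2-SVP in the gas phase.

That leaves the verdicts, item by item. On the new bond to oxygen: the blind forecast of 1.90 Å for C3-O2 at the transition state came out 0.06 Å too long, which counts as a hit. On the bond being given up: the forecast of 2.10 Å for C8-C3 came out 0.03 Å too short, which counts as a hit. On the place of the saddle point along the path: the blind forecast that the transition state would be late does not hold: the transition state is central. On the height of the climb: the blind forecast of 45.0 kcal/mol for the barrier in electronic energy above the minimum at the reactant end of the path at ωB97M-V/def2-TZVP//B3LYP-D3(BJ)/def2-SVP in the gas phase came out 45.8 kcal/mol too low.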